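`C[NH:4]/[C:5](O)=[N:6]\[CH2:3]C`

Start with the ring of four reacting atoms at the saddle point, C3, N4, C5 and N6, and keep it beside the reaction as drawn: `C[NH:4]/[C:5](O)=[N:6]\[CH2:3]C>>C[NH:4][CH2:3]C.O[C:5]#[N:6]`. What changes in this step is this: a carbon-nitrogen bond forms, two carbon-nitrogen bonds break and a carbon-nitrogen double bond becomes a triple bond; the class of this step holds steps that start from one molecule, taken from a public data set and computed anew, that share one pattern of such changes with it. For the class it counts which bonds change and which of them share an atom, nothing else in the molecule; no member has more than 9 non-hydrogen atoms.

What do you have on the left? One molecule, with C5 at its centre. C5 bears a hydroxyl group, a single bond to N4 and a double bond to N6. N4 carries a hydrogen and a methyl group. N6 is joined to C3, the methylene end of an ethyl group. Which bonds change, then? C3-N6 breaks and C3-N4 forms, a new bond between that methylene end and the nitrogen with the methyl group. N4-C5 breaks as well, and C5-N6 rises to a triple bond. What do you find on the right? Two molecules: an amine in which N4 now bears the ethyl group beside its methyl group and hydrogen, and cyanic acid, in which N6 is bound to C5 alone.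

One level throughout, B3LYP-D3(BJ)/def2-SVP, gas phase, geometries and harmonic frequencies included; in this class one molecule passes through the saddle point; each barrier is taken from the minimum at the reactant end of the path. The zero-point energy is the vibrational energy left at absolute zero; the saddle point's share less the starting point's is added to the electronic barrier. -3.1 kcal/mol: that is the correction of this step, whose barrier is 91.5 kcal/mol in electronic energy and 88.4 kcal/mol with zero-point energy. Counted over 36 of the class's steps, the correction has a median of -2.2 kcal/mol; the middle four fifths reach from -2.9 kcal/mol to -1.9 kcal/mol; the step told here lies under that range. For a further step of the class: its electronic barrier less 2.2 kcal/mol, margin 0.7 kcal/mol: enough in at least four of five counted steps. Checked on this step itself: 89.3 kcal/mol from the rule, 88.4 kcal/mol from the calculation, a distance of 0.9 kcal/mol, outside the margin.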